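The bonds to be made and broken carry their atom labels in `CC[CH:3]=[C:6]=O.CO[CH:2]=[C:4]=O>>CC[C@@H:3]1[C:6](=O)[C@@H:2](OC)[C:4]1=O`. The step drawn here, read from left to right, is a [2+2] cycloaddition of two ketenes to a cyclobutane-1,3-dione. Which bonds are they? C3-C4 forms and C6-C2 forms, and each of these new bonds joins one molecule to the other. C3-C6 drops to a single bond, and C2-C4 drops to a single bond. What breaks outright? Nothing: each of those two links stays in place as a single bond.

Now take the molecules one at a time. On one side you have `CC[CH:3]=[C:6]=O`: C3 carries an ethyl group and one hydrogen and is double-bonded to C6, and C6 is double-bonded in turn to its oxygen. On the other side you have `CO[CH:2]=[C:4]=O`: C2 carries a methoxy group, attached through its oxygen, and one hydrogen. It is double-bonded to C4, and C4 is double-bonded to its own oxygen. How do the two molecules pair up? Each new bond runs from the carbon with the substituent in one molecule to the carbon with the oxygen in the other.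

What do you get? The product is `CC[C@H:3]1[C:4](=O)[C@H:2](OC)[C:6]1=O`, with a new four-membered ring that runs C3, C6, C2, C4 and back to C3. C6 and C4 stand opposite each other in that ring, each with a carbon-oxygen double bond. C3 bears the ethyl group and a hydrogen, C2 bears the methoxy group and a hydrogen, and the drawing gives a defined configuration at both.

Counted from the separated molecules; in this class two molecules meet at the saddle point; all at B3LYP-D3(BJ)/def2-SVP in the gas phase, the geometries and harmonic frequencies too. Vibrations keep half a quantum each even at absolute zero: the zero-point energy; its change on the way to the saddle point goes into the barrier. The barrier goes from 4.7 kcal/mol in electronic energy to 6.2 kcal/mol with zero-point energy: by +1.5 kcal/mol. 99 reactions of the class are counted: their median correction is +1.2 kcal/mol, and four of five run from +0.7 kcal/mol to +1.7 kcal/mol. What to try on a further reaction of the class: add 1.2 kcal/mol, allow a margin of 0.5 kcal/mol; at least four cases in five stayed inside that. Here: 5.9 kcal/mol by the sum, 6.2 kcal/mol by the calculation: 0.3 kcal/mol apart, inside the margin.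

How often such an estimate holds was counted on some computed cases of the class; for further cases it may hold less often.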